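The groups around the ring of `COC[C:4]1=[C:5](C)[N:7](C)[C:3](=[O:9])[C:6]1=O` can be read off directly: C4 carries a methoxymethyl group, C5 a methyl group and N7 another methyl group, while C3 and C6 are neighbouring carbonyl carbons, C3 double-bonded to O9 and C6 double-bonded to an oxygen atom without a label. The whole reaction as drawn is `COC[C:4]1=[C:5](C)[N:7](C)[C:3](=[O:9])[C:6]1=O>>COC[C:4](/[C:5](C)=[N:7]/C)=[C:6]=O.[C-:3]#[O+:9]`.

As drawn, from left to right, this step is a loss of carbon monoxide from a pyrrole-2,3-dione to an imidoylketene.

The ring has five members, in the sequence N7, C3, C6, C4, C5, and the bond from C5 to N7 closes it. C3 stands between N7 and C6 and bears no substituent beyond O9. C4 and C5 share the one carbon-carbon double bond of the ring, and N7 has three single bonds: to C3, to C5 and to its methyl group. Two bonds break, and both belong to C3: N7-C3 breaks, and C3-C6 breaks. These are the two links of C3 to the ring. C3 leaves with O9 as the separate molecule `[C-:3]#[O+:9]`, and C3-O9 rises to a triple bond, drawn with a negative formal charge on C3 and a positive formal charge on O9. In the remaining fragment, N7-C5 rises to a double bond, C4-C5 drops to a single bond, and C6-C4 rises to a double bond. The product `COC[C:4](/[C:5](C)=[N:7]/C)=[C:6]=O` is an open chain with no ring: new in it are the ketene unit, in which C6 has double bonds to C4 and to its oxygen, and the imine unit, in which C5 has a double bond to N7.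

Counted from the reactant at its lowest located minimum; in this class one molecule passes through the saddle point; all at B3LYP-D3(BJ)/def2-SVP, geometries and harmonic frequencies too, as an ideal gas at 298.15 K and 1 atm. Added here are the changes in zero-point energy and thermal enthalpy and the entropy term, which is minus the temperature times the change in entropy. The barrier goes from 48.5 kcal/mol in electronic energy to 43.8 kcal/mol in free energy: by -4.7 kcal/mol. One molecule keeps its translation and nearly all its rotation: the entropy term alone comes to -2.1 kcal/mol. Four in five of 176 counted reactions of the class show a correction from -5.5 kcal/mol to -4.2 kcal/mol, median -4.8 kcal/mol; here it lies inside that range. For a further reaction of the class: its electronic barrier less 4.8 kcal/mol, margin 0.7 kcal/mol: enough in at least four of five counted reactions. 48.5 kcal/mol less 4.8 kcal/mol leaves 43.7 kcal/mol; computed: 43.8 kcal/mol; the gap, 0.1 kcal/mol, lies inside the margin.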